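Which bonds have to be made and which broken in `C[BH-:6](C)/[O+:5]=[CH:3]/C>>C[B:6](C)[O:5][CH2:3]C`? The step drawn here, read from left to right, is a hydride shift from boron to carbon in the Lewis adduct of a borane and a carbonyl compound. You make one new bond, H6-C3, and you break one, B6-H6. What is the molecule on the reactant side? It is the adduct of ethanal and dimethylborane, `C/[CH:3]=[O+:5]/[BH-:6](C)C`. B6 carries two methyl groups and H6, is bonded to O5 and has a negative formal charge. O5 has a positive formal charge and a double bond to C3, and C3 carries a methyl group and one hydrogen. And on the product side? You have `C[CH2:3][O:5][B:6](C)C`, an ethoxy group on a boron atom with two methyl groups, and no atom has a formal charge. What becomes of the double bond? C3-O5 drops to a single bond. C3 now carries a methyl group and two hydrogens, one of them the former H6. B6 has three bonds, to its two methyl groups and O5. The two levels differ in how the energy is computed, not in the structures: the geometries are those of B3LYP-D3(BJ)/def2-SVP; reaction energies are differences between the reactant and the product, each at its lowest located minimum; the comparison is of electronic energies in the gas phase. From M06-2X/def2-TZVP to ωB97M-V/def2-TZVP this step's reaction energy goes from -46.6 kcal/mol to -44.3 kcal/mol, a shift of +2.3 kcal/mol. Among the 253 steps counted for this class, the shift has its median at +2.2 kcal/mol; +1.8 kcal/mol to +2.6 kcal/mol holds eight of ten; among those counted, this step lies inside that span. For a further step of this class, add 2.2 kcal/mol to the value at M06-2X/def2-TZVP, and the result estimates that step's reaction energy at ωB97M-V/def2-TZVP, with a margin of 0.4 kcal/mol, as far as that span reaches from the median; what the margin covers is the shift's spread among the counted steps, not the error of either level. Applied to this step, the rule turns -46.6 kcal/mol into -44.4 kcal/mol (plus 2.2 kcal/mol); at ωB97M-V/def2-TZVP the calculation gives -44.3 kcal/mol; the difference, 0.1 kcal/mol, is inside the margin.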